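`Clc1ccc([C:2](CCCN2CCCc3ccccc32)=[O:4])cc1.[RuH:5]1<-2<-3<-4<-5<-6(<-[NH:6](C)CC[O]1)<-[cH]1[c]6(C)[cH]2[c]5(C)[cH]4[c]13C`

Start with the organic partner, a ketone whose carbonyl carbon C2 carries a chlorophenyl ring on one side and, on the other, a chain ending at the ring nitrogen of a tetrahydroquinoline. In the drawing it is bound to nothing on the metal: C2 and its oxygen O4 stand apart from the ruthenium hydride complex written beside them. Here is the ketone with that complex: `Clc1ccc([C:2](CCCN2CCCc3ccccc32)=[O:4])cc1.[RuH:5]1<-2<-3<-4<-5<-6(<-[NH:6](C)CC[O]1)<-[cH]1[c]6(C)[cH]2[c]5(C)[cH]4[c]13C>>Clc1ccc([C@@H:2](CCCN2CCCc3ccccc32)[OH:4])cc1.[Ru:5]<-1<-2<-3<-4<-56([O]CC[N:6]6C)<-[cH]6[c]1([cH]2[c]3(C)[cH]5[c]64C)C`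

What happens here is the reduction of a carbonyl group by a ruthenium hydride and the amine bound beside it. Before going further, note where the hydrogens sit: H5 is on Ru5 and H6 is on N6. Behind both geometries and energies stands a neural network potential named OrbMol v2. The ligands of Ru5 at the start include mesitylene and an amino alkoxide, and the amino alkoxide is held through N6, which also bears a methyl group, and through its oxygen. As the drawing has it, C2-H5 and O4-H6 form while Ru5-H5 and N6-H6 break.

The drawing leaves some things open. Do the partners stay together at both ends? Does H5 travel alone, or do both hydrogens cross under one saddle point? What does the climb cost, and where does the step end?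

Now the shape, point by point. At the start and at the end the two molecules form a single complex. No bond lengths are given for the start and the end, as too few were checked.

On to the saddle point itself. C2-H5 reads 1.21 Å in the transition state, and Ru5-H5 stands at 1.98 Å in the transition state. At the transition state N6-H6 comes to 1.11 Å, and at the saddle point O4-H6 is 1.43 Å. At the transition state the hydride lies nearer to carbon than to the metal but still bridges both, and the proton is on the move. At the transition state the angle Ru5-H5-C2 comes to 155°, and at the transition state the angle N6-H6-O4 comes to 172°. At the saddle point O4-C2 is 1.32 Å, and at the transition state Ru5-N6 reads 2.12 Å. A stop on the way, at an ion pair in which only the hydride has moved, is not ruled out by this method, and it would mean a second saddle point.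

Now the energies. OrbMol v2 approximates ωB97M-V/def2-TZVPD; a small network trained at this level on similar steps corrected the electronic energies. Zero-point energy is left out of the electronic energies, while a hydrogen moves in this step. Counting starts at the starting minimum, in gas-phase electronic energy. The step needs a climb of 11.7 kcal/mol to the saddle point. Only one starting arrangement and conformer of the partners was followed. The step ends 1.3 kcal/mol above its start, and that leaves 10.4 kcal/mol for the reverse step.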